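`CC(=O)[C:9](C)=[N+:4]=[N-:5].N#C[C:3]#[CH:6]`

Notes to self, diazo plus alkyne ring closure. Bonds that have to be made: C9-C6 forms and N5-C3 forms. Those are the only new bonds. Nothing is marked as breaking outright.

The whole labelled reaction is `CC(=O)[C:9](C)=[N+:4]=[N-:5].N#C[C:3]#[CH:6]>>CC(=O)[C@@:9]1(C)[N:4]=[N:5][C:3](C#N)=[CH:6]1`. The diazo partner is `CC(=O)[C:9](C)=[N+:4]=[N-:5]`. C9 is the diazo carbon; it carries a methyl group and an acetyl group and is joined to N4, which in turn is joined to the terminal nitrogen N5. As drawn, N4 has the formal positive charge and N5 the negative one. The alkyne partner is `N#C[C:3]#[CH:6]`. C3 carries the cyano group and C6 is the end with the hydrogen. The product is `CC(=O)[C@@:9]1(C)[N:4]=[N:5][C:3](C#N)=[CH:6]1`, a five-membered ring running C9, N4, N5, C3, C6 and back to C9. C9 ends up with four different neighbours, hence the stereo mark in the drawing.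

Reading the drawings for the old bonds: C9-N4 drops to a single bond. The triple bond between the alkyne carbons becomes a double bond in the ring. The two formal charges are gone in the product.

At the transition state the reacting atoms form a ring of five atoms, and the acetyl carbonyl group is s-trans to the reacting C9-N4 double bond.

Questions I want settled while walking along the path. How high is the barrier? Where on the path does the transition state lie? Do the two new bonds close together or one after the other? How does the ring look at the product end?

Conventions, so I do not have to look them up again: what follows is electronic energy at B3LYP-D3(BJ)/def2-SVP in the gas phase wherever nothing else is named, with each barrier counted from the complex of the two partners. Also, the bond orders are of Wiberg's kind, in the IAO basis.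

Now the walk from the reactant end. The things to watch are the two gaps that have to close, one at the diazo carbon and one at the terminal nitrogen. On the way up, at 25% of the stretch of the path in which the bonds change the electronic energy at B3LYP-D3(BJ)/def2-SVP in the gas phase is 17.3 kcal/mol above the complex of the two partners, with C9-C6 at 2.20 Å (bond order 0.26), N5-C3 at 2.49 Å (0.14).

Next thing to look for is the top of the profile. In the calculation, the transition state comes at 33% of the stretch of the path in which the bonds change. The climb comes out as an 18.1 kcal/mol barrier in electronic energy above the complex of the two partners at B3LYP-D3(BJ)/def2-SVP in the gas phase. Single points on the same geometries give a 19.1 kcal/mol barrier in electronic energy above the complex of the two partners at ωB97M-V/def2-TZVP//B3LYP-D3(BJ)/def2-SVP in the gas phase.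

Then the question of sequence for the two closing gaps. As computed, along the path N5-C3 lags behind C9-C6.

What remains is the far end, where the ring atoms have to be checked against the drawn product. There, at 97% of the stretch of the path in which the bonds change the electronic energy at B3LYP-D3(BJ)/def2-SVP in the gas phase is 28.5 kcal/mol below the complex of the two partners, with C9-C6 at 1.52 Å (bond order 0.99), N5-C3 at 1.59 Å (0.95).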